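What can be read off the drawing before any number is asked for? The reactant `N[CH:8]=[C:1]=[CH:2][O:9][CH3:3]` is an allene, C8, C1 and C2, with an amino group on C8 and a methoxy oxygen, O9, on C2. O9 carries the methyl carbon C3, and H3 is one of the hydrogens on C3. The products are `[O:9]=[CH2:3]` and `N[CH2:8][C:1]#[CH:2]`. To get there, C8-H3 forms, while C3-H3 breaks and C2-O9 breaks. C3-O9 rises to a double bond, C1-C2 rises to a triple bond, and C8-C1 drops to a single bond. The reacting atoms H3, C3, O9, C2, C1 and C8 form a ring of six atoms at the transition state.

What would one expect from this alone? The forecaster pictured a cyclic hydrogen shift in which no intermediate should appear. It reasoned that the oxygen would expel C2 once H3 has left C3, so the path should run in a single motion. The forecaster argued, mistakenly, that the amino group would feed electron density to C8 and let it accept H3 readily, whereas the carbon that this group makes electron-rich is the central one, C1. It thought that the oxygen would steady C3 as the hydrogen departs, and it expected a barrier that is demanding without being extreme. The forecaster reasoned that the supposedly activated C8 would pull H3 across while C2-O9 is still short, so the hydrogen transfer should come before the cleavage. The saddle point was expected to lie midway between the two ends.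

Two conventions have to be known before the path can be followed. On the energies: what follows is electronic energy at B3LYP-D3(BJ)/def2-SVP in the gas phase wherever nothing else is named, with each barrier counted from the minimum at the reactant end of the path. On the bonds: by bond order is meant the Wiberg bond order in the IAO basis.

Where do the three changing bonds stand on the way up, and what has the climb cost there? In the calculation, 24% into the stretch of the path in which the bonds change, the electronic energy at B3LYP-D3(BJ)/def2-SVP in the gas phase stands at 39.3 kcal/mol above the minimum at the reactant end of the path; C8-H3 is 1.72 Å long (bond order 0.10), C3-H3 is 1.11 Å long (0.85), C2-O9 is 1.73 Å long (0.75).

How high is the top? The path passes over a 56.0 kcal/mol barrier in electronic energy above the minimum at the reactant end of the path at B3LYP-D3(BJ)/def2-SVP in the gas phase. A second level on the same geometry yields a 58.5 kcal/mol barrier in electronic energy above the minimum at the reactant end of the path at ωB97M-V/def2-TZVP//B3LYP-D3(BJ)/def2-SVP in the gas phase. On the height, the blind forecast of 36.0 kcal/mol for the barrier in electronic energy above the minimum at the reactant end of the path at B3LYP-D3(BJ)/def2-SVP in the gas phase was 20.0 kcal/mol too low.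

Where on the path does this top lie? As for its position, the blind forecast that the transition state would be central holds: judged by how far the bond changes have come, the transition state is central.

What remains of the old bonds beyond the top, and how long is the new bond to H3? The thing to look at is the distance of O9 from C2 and of H3 from C3. The computed path shows that 76% into the stretch of the path in which the bonds change, the electronic energy at B3LYP-D3(BJ)/def2-SVP in the gas phase stands at 46.2 kcal/mol above the minimum at the reactant end of the path; C8-H3 is 1.14 Å long (bond order 0.80), C3-H3 is 1.75 Å long (0.11), C2-O9 is 2.18 Å long (0.11).

Is there a resting place anywhere between the ends? The blind forecast that the path would run in one stage holds: the path runs in one stage.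

One question is left, that of the sequence of hydrogen transfer and cleavage. The forecast that C8-H3 would change before C2-O9 along the path has the numbers leaning against it: the bond orders put C2-O9 ahead, though the lead is not wide enough on every measure for a firm call.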